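The sulfine `C/[CH:2]=[S+:8]/[O-:6]` carries a methyl group and one hydrogen on C2. C2 is doubly bonded to S8, which bears a formal positive charge, and S8 holds O6, which bears a formal negative charge. The ketone `CC(C)(C)C(=O)[CH:7]=[CH2:3]` has a double bond between C7 and C3. C3 is a methylene end, and C7 carries one hydrogen and the carbonyl group, whose carbon also holds a tert-butyl group.

Which atoms join? The product `CC(C)(C)C(=O)[C@H:7]1[C@@H:2](C)[S:8][O:6][CH2:3]1` settles that. C2-C7 forms and O6-C3 forms, both in the same step. The ring of the product holds five atoms, which run C7, C2, S8, O6 and C3 and then back to C7.

What becomes of the bonds that were already there? C2-S8 drops to a single bond, and C7-C3 drops to a single bond. S8 keeps O6 as its neighbour, and the product as drawn bears no formal charges. The carbonyl group stays outside the ring, and the tert-butyl group stays on the carbonyl carbon.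

Where do the groups end up? The methyl group stays on C2 and the carbonyl group stays on C7, so these two groups stand on neighbouring ring atoms. C3 lies between C7 and O6 and remains a methylene group. C2 and C7 are stereocentres as drawn, and each keeps its one hydrogen.

What shape does the saddle point have? At the transition state the reacting atoms form a ring of five atoms. The transition state is endo, and in it the ketone's carbonyl group lies s-cis to the reacting C7-C3 double bond.

How high is the barrier of this step?

No structure was relaxed in a solvent: each number there rests on single points at the gas-phase geometries and is set against the gas phase; energies are electronic, at B3LYP-D3(BJ)/def2-SVP, the barrier counted from the complex of the two partners; 0.5 kcal/mol or less counts as about the same. The calculation finds a barrier of 11.3 kcal/mol in the gas phase for this step. In acetonitrile the conductor-like model raises the barrier by 0.7 kcal/mol and SMD raises it by 0.3 kcal/mol: the second counts as about the same as in the gas phase. In toluene the conductor-like model raises the barrier by 0.4 kcal/mol and SMD raises it by 0.2 kcal/mol: both count as about the same as in the gas phase. Acetonitrile and toluene leave the barrier about where the other does, 0.3 kcal/mol apart, both in the conductor-like model.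

Charges are IAO charges. The labelled atoms, as drawn, are C2, S8 and O6 of the sulfine and C7 and C3 of the ketone: C2-C7 and O6-C3 form at them, C2-S8 drops to a single bond, and C7-C3 drops to a single bond. The labelled atoms bear 0.48 e less charge, whatever its sign, at the transition state than at the reactant end of the path. Take 100 steps computed alike whose labelled atoms bear over 0.10 e less charge, signs aside, at the transition state: acetonitrile in the conductor-like model lowers the barrier in 31 of them, leaves it about the same in 35 and raises it in 34; this step is among the 34 with the higher barrier; in SMD acetonitrile leaves this step's barrier about the same. A basis as small as def2-SVP describes oxidised sulfur poorly. With the geometries unchanged, a better level, ωB97M-V/def2-TZVP, gives this step a gas-phase barrier of 19.6 kcal/mol.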